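Look first at what sits on the reacting atoms in `C[CH:1]=[N+:2]=[N-:6]` and `C[C:3](C1CCC1)=[CH2:5]`. C1 carries a methyl group and one hydrogen, and N2 joins it to the end nitrogen N6. C3 carries a methyl group and a cyclobutyl ring, while C5 is a bare methylene end. Put the two partners together and you have `C[CH:1]=[N+:2]=[N-:6].C[C:3](C1CCC1)=[CH2:5]>>C[C@@H:1]1[N:2]=[N:6][C@@:3](C)(C2CCC2)[CH2:5]1`. As drawn, from left to right, this step is a 1,3-dipolar cycloaddition of a diazo compound to an alkene. What has to change? C1-C5 forms, N6-C3 forms, and C5-C3 drops to a single bond, as does C1-N2. The product is a five-membered ring, and C3 ends as a quaternary centre.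

What might you guess from the structures alone? The forecaster reasoned that the alkyl groups on C3 would make the alkene a poorer acceptor for the diazo compound. The forecaster judged that the alkene lacked an activating group such as an ester or cyano group. The addition should therefore lack the electronic push of a fast cycloaddition. For the overall energy, the forecaster reasoned that two pi bonds were traded for two sigma bonds. The quaternary centre at C3 should cost some of that gain.

So how high is the barrier? Unless the sentence names something else, read every energy as electronic energy at ωB97M-V/def2-TZVP on geometries from B3LYP-D3(BJ)/def2-SVP in the gas phase and every barrier as measured from the separated molecules. On that footing the calculation arrives at a 15.2 kcal/mol barrier in electronic energy above the separated molecules at ωB97M-V/def2-TZVP//B3LYP-D3(BJ)/def2-SVP in the gas phase. The blind forecast of 20.0 kcal/mol for the barrier in electronic energy above the separated molecules at ωB97M-V/def2-TZVP//B3LYP-D3(BJ)/def2-SVP in the gas phase came out 4.8 kcal/mol too high.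

Is that the only number you can call the barrier? Walk on from the bare electronic energy, and you first meet a 16.6 kcal/mol barrier in electronic energy with zero-point energy above the separated molecules at ωB97M-V/def2-TZVP//B3LYP-D3(BJ)/def2-SVP in the gas phase. Next comes a 15.9 kcal/mol barrier in enthalpy above the separated molecules at ωB97M-V/def2-TZVP//B3LYP-D3(BJ)/def2-SVP in the gas phase. The next rung is the quantity that enters a rate constant: what it costs to reach the saddle point at a given temperature and pressure. The first such figure is a 29.3 kcal/mol barrier in free energy (harmonic, 1 atm) above the separated molecules at ωB97M-V/def2-TZVP//B3LYP-D3(BJ)/def2-SVP in the gas phase. Its partner for the other standard state is a 27.4 kcal/mol barrier in free energy (harmonic, 1 M) above the separated molecules at ωB97M-V/def2-TZVP//B3LYP-D3(BJ)/def2-SVP in the gas phase. Treating the low modes differently brings a 29.8 kcal/mol barrier in free energy (low modes after Grimme, 1 atm) above the separated molecules at ωB97M-V/def2-TZVP//B3LYP-D3(BJ)/def2-SVP in the gas phase. The final entry on this ladder is a 27.9 kcal/mol barrier in free energy (low modes after Grimme, 1 M) above the separated molecules at ωB97M-V/def2-TZVP//B3LYP-D3(BJ)/def2-SVP in the gas phase.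

Now keep the structures and swap the method. One set of structures, the saddle point and the minima on both sides as optimised at B3LYP-D3(BJ)/def2-SVP, gives a barrier in electronic energy above the separated molecules in the gas phase of 11.4 kcal/mol at B3LYP-D3(BJ)/def2-SVP, 10.1 kcal/mol at B3LYP-D3(BJ)/6-31G(d), 11.1 kcal/mol at PBE0-D3(BJ)/def2-SVP and 15.2 kcal/mol at ωB97M-V/def2-TZVP. How does each compare with the level of the geometries? Going from B3LYP-D3(BJ)/def2-SVP to B3LYP-D3(BJ)/6-31G(d)//B3LYP-D3(BJ)/def2-SVP, in electronic energy in the gas phase, lowers the barrier, counted from the separated molecules, by 1.3 kcal/mol. On the other side, going from B3LYP-D3(BJ)/def2-SVP to PBE0-D3(BJ)/def2-SVP//B3LYP-D3(BJ)/def2-SVP, in electronic energy in the gas phase, moves the barrier, counted from the separated molecules, by 0.3 kcal/mol: the two values count as about the same.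

Where does the step lead? The path ends with a -38.9 kcal/mol reaction energy in electronic energy between the minima at the two ends of the path at ωB97M-V/def2-TZVP//B3LYP-D3(BJ)/def2-SVP in the gas phase. The geometry's own level has a -31.1 kcal/mol reaction energy in electronic energy between the minima at the two ends of the path at B3LYP-D3(BJ)/def2-SVP in the gas phase. The calculation also holds a -43.4 kcal/mol reaction energy in electronic energy between the separate, relaxed molecules of the two sides at ωB97M-V/def2-TZVP//B3LYP-D3(BJ)/def2-SVP in the gas phase. The blind forecast of -33.0 kcal/mol for the reaction energy in electronic energy between the separate, relaxed molecules of the two sides at ωB97M-V/def2-TZVP//B3LYP-D3(BJ)/def2-SVP in the gas phase came out 10.4 kcal/mol too high.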